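The reactant `C[CH2:1][S:8][S@@:4](c1cccnc1)=[O:3]` has two sulfur atoms joined to each other. S8 carries an ethyl group through C1, the carbon that also bears a methyl group and the hydrogen H1. S4 carries the oxygen O3 and a pyridine ring, bonded through a ring carbon one atom removed from the ring nitrogen. The drawing has no formal charges, and S4 has a defined configuration. The reaction as drawn is `C[CH2:1][S:8][S@@:4](c1cccnc1)=[O:3]>>C[CH:1]=[S:8].c1cncc([S:4][OH:3])c1`. Reading the two sides against each other, H1-C1 breaks, S8-S4 breaks and H1-O3 forms, while C1-S8 rises to a double bond and S4-O3 drops to a single bond. Walking along the chain from C1 leads through S8 and S4 to O3, the atom that receives H1. One product, `C[CH:1]=[S:8]`, keeps C1 and S8. The other, `[OH:3][S:4]c1cccnc1`, keeps S4, O3, H1 and the ring, and S4 has just two neighbours there.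

The step drawn here, read from left to right, is a syn elimination of a thiosulfinate over five centres, giving a thiocarbonyl compound and a sulfenic acid.

Several things remain open. How high does the saddle point of this step lie? How much does that number depend on the method used for the energy? Does a continuum solvent move it? And where does the step end?

Unless something else is named, an energy here is an electronic energy at ωB97M-V/def2-TZVP on geometries from B3LYP-D3(BJ)/def2-SVP in the gas phase and a barrier is counted from the reactant at its lowest located minimum. For this saddle point, the calculation gives a 30.1 kcal/mol barrier above the reactant at its lowest located minimum, in electronic energy at ωB97M-V/def2-TZVP//B3LYP-D3(BJ)/def2-SVP in the gas phase. The same structures can be scored by other methods, leaving every geometry untouched. Set side by side, the barrier in electronic energy above the reactant at its lowest located minimum in the gas phase, always with the saddle point and the minima on both sides as optimised at B3LYP-D3(BJ)/def2-SVP, comes to 17.3 kcal/mol at B3LYP-D3(BJ)/def2-SVP, 21.9 kcal/mol at M06-2X/6-311+G(d,p), 23.8 kcal/mol at ωB97X-D/6-311+G(d,p), 30.1 kcal/mol at ωB97X-D/def2-TZVP and 30.1 kcal/mol at ωB97M-V/def2-TZVP. Each of these can also be read as a shift from the method that produced the geometries. Taking them in turn, with B3LYP-D3(BJ)/def2-SVP as the reference, M06-2X/6-311+G(d,p)//B3LYP-D3(BJ)/def2-SVP gives a barrier, counted from the reactant at its lowest located minimum, that is 4.6 kcal/mol higher, in electronic energy in the gas phase. Next, with B3LYP-D3(BJ)/def2-SVP as the reference, ωB97X-D/6-311+G(d,p)//B3LYP-D3(BJ)/def2-SVP gives a barrier, counted from the reactant at its lowest located minimum, that is 6.5 kcal/mol higher, in electronic energy in the gas phase. The third comparison is of the same form: with B3LYP-D3(BJ)/def2-SVP as the reference, ωB97X-D/def2-TZVP//B3LYP-D3(BJ)/def2-SVP gives a barrier, counted from the reactant at its lowest located minimum, that is 12.8 kcal/mol higher, in electronic energy in the gas phase.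

Two solvents remain, each treated with two continuum models. For the first solvent, the barrier, counted from the reactant at its lowest located minimum, rises by 1.1 kcal/mol on the way from the gas phase into a conductor-like polarizable continuum model of acetonitrile, at B3LYP-D3(BJ)/def2-SVP, in electronic energy. Its second model gives this result: the barrier, counted from the reactant at its lowest located minimum, moves by 0.5 kcal/mol on the way from the gas phase into the SMD (solvation model based on density) continuum model of acetonitrile, at B3LYP-D3(BJ)/def2-SVP, in electronic energy: the two values count as about the same. Turning to the other solvent, the barrier, counted from the reactant at its lowest located minimum, moves by 0.6 kcal/mol on the way from the gas phase into a conductor-like polarizable continuum model of toluene, at B3LYP-D3(BJ)/def2-SVP, in electronic energy: the two values count as about the same. With its second model, the barrier, counted from the reactant at its lowest located minimum, moves by 0.0 kcal/mol on the way from the gas phase into the SMD (solvation model based on density) continuum model of toluene, at B3LYP-D3(BJ)/def2-SVP, in electronic energy: the two values count as about the same.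

That leaves the end of the path, where the two products stand. The step has a reaction energy that comes to 10.6 kcal/mol between the minima at the two ends of the path, in electronic energy at ωB97M-V/def2-TZVP//B3LYP-D3(BJ)/def2-SVP in the gas phase. It also has a reaction energy that comes to 0.8 kcal/mol between the minima at the two ends of the path, in electronic energy at B3LYP-D3(BJ)/def2-SVP in the gas phase.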